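Reading this as a synthetic chemist, I begin with what the forecaster had in hand. It could see the structures and the bonds that change, and it could see no energy and no distance from the calculation. The step as drawn is `c1(C(O)=O)ccc(cc1)C(/C=C/c1[c:1](OC)[cH:2][c:8](c(-c2[nH]c3c(cccc3)c2)c1)OC)=O.F[C:5](F)F>>c1cc(C(=O)O)ccc1C(=O)/C=C/C1C=C(c2cc3c(cccc3)[nH]2)[C:8](OC)[C@@H:2]([C:5](F)(F)F)[C:1]=1OC`. In kind, the step is an attack of a small carbon radical on a ring carbon of a six-membered aromatic ring.

In the drawing, C2 is the ring carbon that bears hydrogen, and it stands between C1 and C8, which each carry a methoxy group. The enone chain sits on the ring carbon next to C1, and the indolyl group sits on the ring carbon next to C8. In the product C2 holds both its hydrogen and the new trifluoromethyl group, and C1-C2 and C2-C8 are drawn as single bonds.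

The forecaster pictured a strongly electrophilic radical meeting an electron-rich ring. It judged the site at C2 well matched to this radical. It reasoned that both methoxy groups would feed charge toward C2 and would help the product carry its spin. The forecaster expected a clearly exothermic addition because a strong carbon-carbon bond would form at the cost of only part of the ring's stabilisation. The transition state should therefore be early, with a long forming C2-C5 bond and little pyramidalisation at C2. The forecaster expected the free energy barrier to come mainly from the entropy lost when two separate species combine into one.

The origin of both energies and geometries is the neural network potential OrbMol v2. Numbers mean gas-phase free energy (low modes after Grimme, 1 atm and 298 K), measured from the isolated molecules.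

Now the new bond between C2 and C5. The transition state shows C2-C5 measuring 2.15 Å at the saddle. The guess of 2.33 Å for C2-C5 was 0.18 Å too long. The finished bond has C2-C5 of length 1.54 Å in the path's last minimum.

Two ring bonds at C2 also change. On the C8 side the computation yields C2-C8 measuring 1.39 Å at the start of the path, then a C2-C8 distance of 1.42 Å at the saddle and a C2-C8 distance of 1.50 Å at the product end of the path. On the C1 side the ring shows C1-C2 at 1.39 Å at the reactant end of the path, then a C1-C2 distance of 1.42 Å at the saddle point and a C1-C2 distance of 1.50 Å at the path's end.

That leaves the energies. The balance of the step is a reaction energy of -5.4 kcal/mol between the separate, relaxed molecules of the two sides. The climb to the transition state is a barrier of 15.2 kcal/mol. The blind guess of 11.0 kcal/mol for the barrier was 4.2 kcal/mol too low. The path began from a single starting conformer. The potential was fitted to ωB97M-V in def2-TZVPD. The energy of the separated reactants was raised by four tenths of a kcal/mol, to agree with DFT on like steps.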